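Notes to self, reading `O=C1CC[N+:6](=[CH2:5])[N-:4]1.COC(OC)[C:1]#[CH:3]>>COC(OC)[C:1]1=[CH:3][CH2:5][N:6]2CCC(=O)[N:4]21` from the groups at the reacting atoms outward. On the left, `[CH2:5]=[N+:6]1CCC(=O)[N-:4]1` has a five-membered ring made of N6, N4, a carbonyl carbon and two methylene carbons. N6 carries the formal plus charge and is double-bonded to C5, an exocyclic methylene carbon. N4 carries the formal minus charge and is bonded to N6 and to the carbonyl carbon. The other molecule, `[CH:3]#[C:1]C(OC)OC`, is a terminal alkyne: C3 carries one hydrogen, and C1 carries a dimethoxymethyl group.

The step drawn here, read from left to right, is a 1,3-dipolar cycloaddition of an azomethine imine to an alkyne.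

The product is `COC(OC)[C:1]1=[CH:3][CH2:5][N:6]2CCC(=O)[N:4]12`. Two bonds are new here: C5-C3 forms and N4-C1 forms. C5-N6 drops to a single bond, and C3-C1 drops to a double bond. No bond is lost outright. C5 is now a methylene carbon between N6 and C3. The new ring has five atoms, C1, C3, C5, N6 and N4, and it shares the nitrogen-nitrogen bond with the original ring. Both formal charges are gone. N4 now has C1, N6 and the carbonyl carbon as neighbours, and C1 is an alkene carbon bearing the dimethoxymethyl group.

One set of geometries, optimised at B3LYP-D3(BJ)/def2-SVP, serves both levels; the comparison is of electronic energies in the gas phase; by reaction energy is meant the difference between the separate, relaxed molecules of the two sides. From B3LYP/def2-SVP to B3LYP-D3(BJ)/def2-SVP this step's reaction energy goes from -55.9 kcal/mol to -63.4 kcal/mol: the reaction energy shifts by -7.5 kcal/mol. Within the class, over 448 counted steps, the median shift is -8.1 kcal/mol, with eight of ten between -9.6 kcal/mol and -6.9 kcal/mol; this step, not one of those counted, lies inside that span. For a further step in this class, the estimate of the reaction energy at B3LYP-D3(BJ)/def2-SVP is the value at B3LYP/def2-SVP less 8.1 kcal/mol; 1.5 kcal/mol is the margin, as far as that span reaches from the median; it is the shift's spread that the margin measures: how near either level comes to the true value is another matter. Applied to this step, the rule turns -55.9 kcal/mol into -64.0 kcal/mol (less 8.1 kcal/mol), against -63.4 kcal/mol at B3LYP-D3(BJ)/def2-SVP, a gap of 0.6 kcal/mol, inside the margin; if the 8.1 kcal/mol is left out, the gap comes to 7.5 kcal/mol. With the geometries unchanged, a better level, ωB97M-V/def2-TZVP, gives this step a reaction energy of -60.6 kcal/mol.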